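A student asks: for `C[C:6](C(N)=O)=[O:1].C[CH2:7][CH2:8][NH2:3]>>[NH:3]=[CH2:8].C[C:6](C(N)=O)([OH:1])[CH2:7]C`, how high is the barrier, and how much does that number depend on the level of theory?

C7-C6 and H3-O1 form, while C8-C7 and N3-H3 break. C8-N3 rises to a double bond, and C6-O1 drops to a single bond. Now read the structures. In the amine `C[CH2:7][CH2:8][NH2:3]`, H3 sits on N3 and the ethyl group is attached through C7 to C8. In `C[C:6](=[O:1])C(N)=O`, O1 is the ketone oxygen on C6, and C6 also carries a methyl group and the amide group. So H3 passes from N3 to O1, and the ethyl group passes from C8 to C6. That leaves `[CH2:8]=[NH:3]` and `C[CH2:7][C:6](C)([OH:1])C(N)=O`. At the saddle point the reacting atoms form a ring of six atoms: C6, O1, H3, N3, C8 and C7.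

The saddle point and the minima on both sides were optimised at B3LYP-D3(BJ)/def2-SVP. Each other level here is a single point on those geometries. So there are three questions. How high is the barrier at the geometry's own level? How large is the reaction energy there? What does each other level give for these two quantities?

Unless something else is named, an energy here is an electronic energy at B3LYP-D3(BJ)/def2-SVP in the gas phase, and a barrier is counted from the separated molecules. For the climb to the saddle point, the calculation gives a 65.6 kcal/mol barrier in electronic energy above the separated molecules at B3LYP-D3(BJ)/def2-SVP in the gas phase. For the step as a whole it gives a reaction energy of 12.8 kcal/mol in electronic energy between the separate, relaxed molecules of the two sides at B3LYP-D3(BJ)/def2-SVP in the gas phase.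

Next comes B3LYP/def2-SVP, which keeps the basis set and leaves out the dispersion term. This single point yields a 75.0 kcal/mol barrier in electronic energy above the separated molecules at B3LYP/def2-SVP//B3LYP-D3(BJ)/def2-SVP in the gas phase. For the whole step, it yields a reaction energy of 15.6 kcal/mol in electronic energy between the separate, relaxed molecules of the two sides at B3LYP/def2-SVP//B3LYP-D3(BJ)/def2-SVP in the gas phase. How large is the dispersion term's effect on the barrier? At B3LYP-D3(BJ)/def2-SVP, in electronic energy, the D3(BJ) dispersion term lowers the barrier, counted from the separated molecules, by 9.4 kcal/mol.

The remaining level, ωB97M-V/def2-TZVP, has a different functional and a different basis set. Its single point comes to a 74.9 kcal/mol barrier in electronic energy above the separated molecules at ωB97M-V/def2-TZVP//B3LYP-D3(BJ)/def2-SVP in the gas phase. For the whole step, the calculation arrives at a reaction energy of 10.2 kcal/mol in electronic energy between the separate, relaxed molecules of the two sides at ωB97M-V/def2-TZVP//B3LYP-D3(BJ)/def2-SVP in the gas phase. How far does its barrier stand from that of the geometry's own level? Set against B3LYP-D3(BJ)/def2-SVP, ωB97M-V/def2-TZVP//B3LYP-D3(BJ)/def2-SVP raises the barrier, counted from the separated molecules, by 9.4 kcal/mol, both in electronic energy in the gas phase.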